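In `O=Cc1cc[c:8]([O:6]/[CH:2]=[N:7]/c2ccccc2)cc1>>O=Cc1cc[c:8]([N:7](c2ccccc2)[CH:2]=[O:6])cc1`, three groups sit on the reacting atoms: a hydrogen on C2, a phenyl ring on N7, and on O6 an aryl ring, joined through C8, that holds a formyl group at the ring position opposite C8. As drawn, from left to right, this step is a Chapman rearrangement. The reactant is an aryl formimidate. C2 bears its hydrogen, a single bond to O6 and a double bond to N7, and O6 links C2 to the ring carbon C8. N7 has no hydrogen, and its phenyl ring has no substituent. The two aryl rings differ by the formyl group alone. None of the atoms of that formyl group carries a label, and none of its bonds stands among those that change. Four bonds do change, all among the atoms C2, O6, N7 and C8. C8-N7 forms and C8-O6 breaks: the ring that holds the formyl group passes from O6 to N7, two atoms that are both bonded to C2. O6-C2 rises to a double bond, and C2-N7 drops to a single bond. The bond from C2 to its hydrogen and the bond from N7 to the phenyl ring stay as drawn. The product, `O=Cc1cc[c:8]([N:7]([CH:2]=[O:6])c2ccccc2)cc1`, is a tertiary formamide and an isomer of the reactant: N7 now bears two aryl rings and C2, and C2 is a new formyl carbon, with its hydrogen and a double bond to O6. Neither structure carries a formal charge. Counted from the reactant at its lowest located minimum: electronic energies, gas phase, geometries from B3LYP-D3(BJ)/def2-SVP throughout. From B3LYP-D3(BJ)/def2-SVP to ωB97M-V/def2-TZVP this step's barrier goes from 41.6 kcal/mol to 41.2 kcal/mol: by -0.4 kcal/mol. Eight of ten of the 102 steps of its class computed alike show a move between -0.8 kcal/mol and +1.2 kcal/mol, with a median of +0.3 kcal/mol: this step lies inside that span. A small median move, +0.3 kcal/mol: on a next step of this class computed alike allow for 1.1 kcal/mol around the barrier at B3LYP-D3(BJ)/def2-SVP with the median added: so near the sum came to the barrier at ωB97M-V/def2-TZVP in eight of ten or more of these steps. For this step the sum is 41.9 kcal/mol and the barrier at ωB97M-V/def2-TZVP 41.2 kcal/mol: 0.7 kcal/mol apart, within the allowance.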